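Reading the drawing in `CC(=O)[C:7]#[N+:1][N-:3]C.C[C:6]#[C:4]CO>>CC(=O)[c:7]1[n:1][n:3](C)[c:4](CO)[c:6]1C`: C7 carries an acetyl group and is triply bonded to N1, N1 bears the formal plus charge, and N3 next to it bears the formal minus charge and a methyl group. On the other molecule, C6 and C4 are the two ends of the triple bond; C6 carries a methyl group, C4 a hydroxymethyl group, and neither end carries hydrogen. As drawn, from left to right, this step is a 1,3-dipolar cycloaddition of a nitrile imine to an alkyne. Two bonds form: C7-C6 joins the carbon end of the nitrile imine to the methyl-bearing alkyne carbon, and N3-C4 joins its nitrogen end to the hydroxymethyl-bearing alkyne carbon. The atoms C7, N1, N3, C4 and C6 make up the five-membered ring of the product, with the two nitrogens adjacent. Written with alternating bonds, that ring has C7-N1 and C6-C4 as double bonds, each of them a triple bond on the left of the arrow. The formal charges on N1 and N3 are gone from the drawing of the product. Each barrier stands above the separated molecules; one level serves throughout, B3LYP-D3(BJ)/def2-SVP, and the energies are electronic; the structures are the gas-phase ones throughout, and a solvent model is laid on them in single-point calculations. For this step a barrier of 3.7 kcal/mol in the gas phase stands beside one of 5.3 kcal/mol in a conductor-like polarizable continuum model of toluene, a shift of +1.6 kcal/mol with the change of medium. With 341 steps of this class counted, the barrier shifts by a median of +1.2 kcal/mol, in eight of ten steps by +0.8 kcal/mol to +1.7 kcal/mol; this step, itself counted, lies within that span. If a further step of this class is in question, the barrier in the gas phase plus 1.2 kcal/mol serves as the estimate of the one in the conductor-like model of toluene, plus or minus 0.5 kcal/mol, the farthest that the span runs from its median; such a margin leaves the continuum model's own error aside. For the step at hand, 3.7 kcal/mol plus 1.2 kcal/mol gives 4.9 kcal/mol; computed in the conductor-like model of toluene, the barrier is 5.3 kcal/mol; the gap, 0.4 kcal/mol, lies inside the margin; had nothing been added, 1.6 kcal/mol would lie between the two.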